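Student: Looking at `C[C:4]#[N+:6][N-:2]/[C:8](C)=[N:7]/C(F)(F)F>>C[c:4]1[n:6][n:2][c:8](C)[n:7]1C(F)(F)F`, which bonds change, and how high is the barrier?

Tutor: Read the groups off the drawing: a methyl group sits on C4, another methyl group on C8, and a trifluoromethyl group on N7. As drawn, from left to right, this step is a ring closure of an N-imidoyl nitrile imine to a 4H-1,2,4-triazole. The reactant is an open chain of five atoms: C4, N6, N2, C8 and N7. C4 is triply bonded to N6, which has the formal plus charge; N2, bonded to N6, has the formal minus charge and a single bond to C8; C8 is doubly bonded to N7. The one bond that forms is C4-N7, between the two ends of that chain. C4-N6 drops to a double bond, N2-C8 rises to a double bond, and C8-N7 drops to a single bond. The product is a neutral five-membered ring: C4 now bears the methyl group, N6 and N7, and N7 bears the trifluoromethyl group, C4 and C8.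

The two barriers told here count from the reactant at its lowest located minimum; in this class one molecule passes through the saddle point; all at B3LYP-D3(BJ)/def2-SVP in the gas phase, the geometries and harmonic frequencies too. The energy that vibrations keep at absolute zero, the zero-point energy, differs between starting point and saddle point: that difference is added to the electronic barrier. The electronic barrier of this step, 4.9 kcal/mol, becomes 4.4 kcal/mol with zero-point energy: the correction amounts to -0.5 kcal/mol. Among 33 steps of this class the correction runs from -0.7 kcal/mol to -0.4 kcal/mol in four cases of five, with -0.5 kcal/mol as its median; the step told here lies inside that range. Taking 0.5 kcal/mol off the electronic barrier of each of these steps gave the one with zero-point energy to within 0.2 kcal/mol in at least four cases in five: the margin to keep. Here: 4.9 kcal/mol less 0.5 kcal/mol leaves 4.4 kcal/mol, against 4.4 kcal/mol computed: 0.0 kcal/mol apart, inside the margin.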